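The forecaster could see the two drawn structures, the list of bonds that change, and the method to be used; it could see no energy, no length and no bond order. The reactant is `CC(C)(C)[N+:9](O)([O-:5])[CH3:4]`. Its nitrogen N9 carries a formal positive charge and four substituents: a tert-butyl group, a hydroxyl group, the methyl carbon C4 and the oxide oxygen O5, which carries the formal negative charge. The product is `CC(C)(C)[N:9](O)[O:5][CH3:4]`, a single molecule drawn with no formal charges. Between the two drawings C4-N9 breaks and C4-O5 forms, while N9 and O5 are bonded to each other on both sides. The reacting atoms C4, O5 and N9 therefore make a ring of three atoms at the transition state.

From these drawings the forecaster reasoned that the methyl carbon would have to bridge nitrogen and oxygen in a tight three-centre arrangement. It reasoned that a saturated migrating carbon has neither a lone pair nor a pi system to support such a bridge, and that the two partial bonds at the carbon would lie close to parallel and overlap poorly. The barrier was therefore expected to stand above what polar or pericyclic steps usually show. The forecaster thought that the tert-butyl and hydroxyl groups would count for little in the barrier. For the geometry, the forecaster argued that the bridged arrangement should force the two partial bonds toward alike lengths, and that the transition state should therefore be central. It pictured the bond to nitrogen as stretched and the bond to oxygen as contracted to about the same value, and it expected the nitrogen side to be the marginally shorter one.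

The geometry comes before the energies. At the saddle point the calculation gives C4-O5 at 1.91 Å and C4-N9 at 1.85 Å at the transition state. The lengths are complemented by bond orders and charges, for which a convention is needed: by bond order is meant the Wiberg bond order in the IAO basis, by charge the IAO charge, at B3LYP-D3(BJ)/def2-SVP on the data set's geometries. On this scale the calculation gives a C4-O5 bond order of 0.39 at the transition state and a C4-N9 bond order of 0.48. On how far each bond has changed: C4-O5 has made 36% of its change in bond order, and C4-N9 has made 49% of its change in bond order. For the pair as a whole, the two forming and breaking bonds have made 43% of their change in bond order on average, and the calculation assigns a synchronicity of 0.85 at the transition state. The charges on the three ring atoms come out as 0.19 e on N9 at the transition state, -0.14 e on C4 and -0.56 e on O5.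

The next question is how high the three-membered arrangement lies. For the energies a convention applies: unless something else is named, an energy here is an electronic energy at B3LYP-D3/TZVP in the gas phase, and a barrier is counted from the reactant as the data set optimised it on its own. The saddle point and the energies, at B3LYP-D3/TZVP, come from the RGD1 data set, which assigned the saddle point to this reaction with a trained classifier and reports no path followed from it at a DFT level; ours, on the data set's geometries, are the bond orders and charges, at B3LYP-D3(BJ)/def2-SVP. For the forward direction the calculation gives a 65.8 kcal/mol barrier in electronic energy at B3LYP-D3/TZVP in the gas phase (above the reactant as the data set optimised it on its own). The balance between the two sides comes out as a -2.3 kcal/mol reaction energy in electronic energy at B3LYP-D3/TZVP in the gas phase (between the molecules of the two sides, each as the data set optimised it on its own). For the back reaction the calculation gives a reverse barrier of 68.1 kcal/mol in electronic energy at B3LYP-D3/TZVP in the gas phase (above the product as the data set optimised it on its own).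

The verdicts can now be taken item by item. On the forming bond: the blind forecast of 2.00 Å for C4-O5 at the transition state came out 0.09 Å too long, which counts as a hit. On the breaking bond: the forecast of 1.95 Å for C4-N9 came out 0.10 Å too long, which counts as a hit. On the position of the saddle point: the blind forecast that the transition state would be central holds: the saddle point is central. On the barrier: the blind forecast of 52.0 kcal/mol for the barrier in electronic energy at B3LYP-D3/TZVP in the gas phase (above the reactant as the data set optimised it on its own) came out 13.8 kcal/mol too low.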